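The forecaster could see the drawn structures, the bonds marked to change and the question asked, but it could see none of the calculation's numbers. Here is the step as drawn: `c12ccccc1n(cc2C[N:7](C)CC#C)Cc1ccccc1.CNC(=O)[CH2:5][Cl:6]>>C#CC[N@+:7](C)(Cc1cn(Cc2ccccc2)c2ccccc12)[CH2:5]C(=O)NC.[Cl-:6]`. The step is a halide displacement at carbon by a tertiary amine. In the substrate, N7 carries a methyl group, a propargyl group and a methylene group joined to a benzyl-substituted indole. In the chloroacetamide, C5 sits between the amide carbonyl and Cl6. Two bonds change: N7-C5 forms and C5-Cl6 breaks. In the product N7 bears a positive charge, and Cl6 appears as chloride.

The forecaster reasoned that only the partners themselves could stabilise the separating charges. That should push the barrier up. The forecaster thought that the amide carbonyl next to C5 would ease attack from the back. It reasoned that the amide hydrogen might lean towards the departing chloride. The large indole and benzyl framework should also help to stabilise the ion pair. The forecaster argued that the three groups on N7 would hinder the attack and slightly reduce its basicity. It also reasoned that some of the binding between the partners would be given up at the transition state. The forecaster weighed these effects against each other and named a figure.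

The forecaster pictured a late transition state. It expected C5-Cl6 to be clearly stretched beyond its length in the reactant. It reasoned that N7-C5 would stay longer than its final length. The groups on N7 should keep that bond from getting shorter, and the late character should keep it from getting much longer.

Now the calculation. A neural network potential named OrbMol v2 gave both geometries and energies. Gas-phase electronic energy is meant, counted from the complex of both partners, unless said otherwise. The computation yields a barrier of 29.9 kcal/mol. The blind forecast of 21.0 kcal/mol for the barrier proved 8.9 kcal/mol too low. The barrier is that of a single initial conformer.

Next comes the geometry around the reacting carbon. The optimised structure has N7-C5-Cl6 at 166° at the saddle. The charges and the Wiberg bond orders are from GFN2-xTB. The same structure shows a bond order of 0.37 for N7-C5 at the saddle and a bond order of 0.49 for C5-Cl6.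

Now C5-Cl6. The reactant has a C5-Cl6 length of 1.79 Å at the reactant end, and the saddle point has C5-Cl6 of length 2.33 Å in the transition state. The guess of 2.30 Å for C5-Cl6 proved 0.03 Å too short.

The remaining bond is N7-C5. The product has an N7-C5 length of 1.51 Å in the path's last minimum, and the saddle point has an N7-C5 length of 2.03 Å at the saddle. The forecast of 2.00 Å for N7-C5 ended up 0.03 Å too short. The potential was trained to match ωB97M-V with def2-TZVPD.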